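The nitrile sulfide `COC(=O)C[C:8]#[N+:9][S-:3]` has a short chain on its reacting carbon: C8 carries a methylene group, and that methylene group carries a methyl ester, so a single carbon separates C8 from the ester group. C8 is triply bonded to N9, which bears the formal positive charge, and N9 is bonded to S3, which bears the formal negative charge and has no other neighbour. The partner `[O:7]=[C:6]1CCOCC1` is a six-membered ring with one ring oxygen and one ketone group, the two standing opposite each other. Its carbonyl carbon is C6 and its carbonyl oxygen is O7; a methylene group sits on each side of C6. No hydrogen sits on C8, N9, S3, C6 or O7.

The step as drawn is `COC(=O)C[C:8]#[N+:9][S-:3].C1C[C:6](=[O:7])CCO1>>COC(=O)C[C:8]1=[N:9][S:3][O:7][C:6]12CCOCC2`. The step drawn here, read from left to right, is a 1,3-dipolar cycloaddition of a nitrile sulfide to a carbonyl group. This way round is one of two ways in which these two partners could add; calculation alone does not settle which way such partners take in an experiment.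

The product `COC(=O)C[C:8]1=[N:9][S:3][O:7][C:6]12CCOCC2` holds a new five-membered ring, which shares one carbon with the old six-membered ring. C8-C6 and S3-O7 are the two new bonds. As drawn, C8-N9 goes from a triple to a double bond and C6-O7 drops to a single bond, and the formal charges on N9 and S3 are gone. C6 then has four single bonds: to C8, to O7 and to its two ring methylene groups.

What follows is electronic energy at B3LYP-D3(BJ)/def2-SVP in the gas phase, with each barrier counted from the complex of the two partners, wherever nothing else is named. Bond orders are Wiberg bond orders in the IAO basis. Along the path the bonds change in one stage.

Where does the transition state lie? The transition state comes at 47% of the stretch of the path in which the bonds change. How long are C8-C6 and S3-O7 there, and what are their bond orders? 47% into the stretch of the path in which the bonds change, the electronic energy at B3LYP-D3(BJ)/def2-SVP in the gas phase stands at 28.3 kcal/mol above the complex of the two partners; C8-C6 is 1.99 Å long (bond order 0.42), S3-O7 is 2.47 Å long (0.26).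

What does the barrier come to? The calculation gives a barrier of 28.3 kcal/mol above the complex of the two partners, in electronic energy at B3LYP-D3(BJ)/def2-SVP in the gas phase. Beside it stands a barrier of 29.4 kcal/mol above the complex of the two partners, in electronic energy at ωB97M-V/def2-TZVP//B3LYP-D3(BJ)/def2-SVP in the gas phase.

How far have the two forming bonds come at the transition state? At the transition state the two forming bonds stand, on average, at 37% of their change in bond order; under 40% counts as early and over 60% as late, so it is early; the per cent of the stretch measures something else, the place on the way.

Past the saddle point the eye returns to C8-C6 and S3-O7: 73% into the stretch of the path in which the bonds change, the electronic energy at B3LYP-D3(BJ)/def2-SVP in the gas phase stands at 19.2 kcal/mol above the complex of the two partners; C8-C6 is 1.64 Å long (bond order 0.84), S3-O7 is 2.23 Å long (0.58). The point at 73% of that stretch is not the path's end: its energy stands 23.8 kcal/mol above the minimum at the product end of the path. The step has a reaction energy that comes to -4.6 kcal/mol between the minima at the two ends of the path, in electronic energy at B3LYP-D3(BJ)/def2-SVP in the gas phase. On the same geometries the more reliable ωB97M-V/def2-TZVP gives this step a reaction energy of -18.6 kcal/mol.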